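`CC(C)[N+:8](=[CH2:3])[C-:2](C#N)[C:6](C(F)F)=[O:5]`

Note to self: one group swapped on one ring closure. Read the drawings before any energy. Both reactants have an isopropyl group and a methylene end, C3, on the positively charged N8, and a cyano group on the negatively charged C2. C2 also carries the carbonyl carbon C6, whose oxygen is O5. The difluoromethyl member is drawn `CC(C)[N+:8](=[CH2:3])[C-:2](C#N)[C:6](C(F)F)=[O:5]>>CC(C)[N:8]1[CH2:3][O:5][C:6](C(F)F)=[C:2]1C#N` and the propyl member `CCC[C:6]([C-:2](C#N)[N+:8](C(C)C)=[CH2:3])=[O:5]>>CCC[C:6]1=[C:2](C#N)[N:8](C(C)C)[CH2:3][O:5]1`. O5 has to reach C3: C3-O5 forms, closing a ring through N8, C2 and C6. In the drawn product C6-O5 drops to a single bond, C2-C6 rises to a double bond and N8-C3 drops to a single bond. The formal charges on N8 and C2 are gone from the product.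

The one difference is the group on C6: difluoromethyl in one member, propyl in the other. C6 gets no new neighbour and loses none, but it is bonded directly to O5, the atom that gains the new bond, and to C2. The varied group sits on neither end of C3-O5, with C6 between it and O5.

Open questions. Does the swap on C6 move the barrier at all, and which way? How far has the new bond come at each transition state? Where does each step end?

Energies now, with one convention throughout: unless the sentence names something else, read every energy as electronic energy at ωB97M-V/def2-TZVP on geometries from B3LYP-D3(BJ)/def2-SVP in the gas phase and every barrier as measured from the reactant at its lowest located minimum. On the barrier, going from the propyl member to the difluoromethyl member raises the barrier in electronic energy above the reactant at its lowest located minimum at ωB97M-V/def2-TZVP//B3LYP-D3(BJ)/def2-SVP in the gas phase by 2.3 kcal/mol, from 5.4 kcal/mol to 7.7 kcal/mol.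

Now the two transition states. The changed group stands on C6, and C6 is bonded to O5. The bond to ask about is C3-O5. A word on the yardstick: the bond orders are of Wiberg's kind, in the IAO basis, at B3LYP-D3(BJ)/def2-SVP. How much of its change has C3-O5 made in each member? The share of its change in bond order that C3-O5 has made at the transition state of the propyl member, 34%, and that at the transition state of the difluoromethyl member, 38%, are about the same. The transition state is early in both members.

Then the end of the path, the closed ring with C3 bonded to N8 and to O5. The reaction energy in electronic energy between the reactant and the product, each at its lowest located minimum at ωB97M-V/def2-TZVP//B3LYP-D3(BJ)/def2-SVP in the gas phase for the propyl member, -11.1 kcal/mol, is lower than that for the difluoromethyl member, -7.9 kcal/mol.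

A second pair of barriers belongs beside the first pair: the barrier in electronic energy above the reactant at its lowest located minimum at B3LYP-D3(BJ)/def2-SVP in the gas phase for the propyl member, 7.1 kcal/mol, is lower than that for the difluoromethyl member, 9.2 kcal/mol.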